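`[c:1]1([s:5]cc(n1)-c1ccc(OC(C)(C)C(O)=O)cc1)[NH:2][C:8]([C:7](Cl)=[O:4])=[O:6]`

I start at the acid end. A carboxylic acid carbon sits on a carbon bearing methyl groups. That carbon holds an ether oxygen, and the oxygen leads into a benzene ring. Across the benzene ring I reach a thiazole. I walk round it to C1, which sits between S5 and the ring nitrogen. From C1 I step out to N2, which carries H2. N2 is bonded to C8, and C8 holds O6. C8 also leads to C7, which holds O4 and a chlorine. C8-N2 is my axis. The step is a rotation around the bond from carbon to nitrogen in an N-aryl amide. I fix the two forms in my head. In the first minimum C1 stands on the side of O6, and in the second minimum H2 does.

The forecaster had a note on the starting form, the drawing and the kind of step, and no number. It took C8-N2 as the join between an electron-poor carbonyl and a nitrogen that also shared its lone pair with the thiazole, and it read the start as the usual trans-type secondary amide, with the ring lying flat, S5 probably near O6, and H2 in a weak contact with O4. That start looked clearly stabilised. The end pushed the thiazole toward C7 and its chlorine-bearing carbonyl, which brought crowding, lost the contacts at S5 and H2, and probably forced some twisting of the ring or the oxalyl unit, with poorer dipole alignment and only a little recovery if O4 approached S5, and the forecaster placed the end clearly above the start. It traced the barrier to breaking the amide resonance: the chlorooxalyl group made C8 demand the lone pair harder, which pushed the barrier up, while the thiazole competed for that pair and pulled it down. With the ground-state contacts also gone at the saddle, it settled on a barrier somewhat above the end energy. At the saddle it pictured the lone pair perpendicular to the carbonyl system and the nitrogen slightly pyramidal, with C8-N2 stretched.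

Now I read the calculation. Geometries and energies were computed with a neural network potential, OrbMol v2. I follow the torsions. The torsion O6-C8-N2-H2 goes from about 180° in the first minimum to 80° at the saddle and to about 5° in the second minimum. The torsion O6-C8-N2-C1 is about 0° in the first minimum, -69° at the transition state and about -170° in the second minimum. At the saddle point both groups on N2 lean toward O6, one on each face of the carbonyl plane. I go to the bond itself. C8-N2 measures 1.43 Å at the saddle, against 1.35 Å in the first minimum and 1.37 Å in the second minimum. For the axis at the saddle point the guess, 1.43 Å, equals what was computed. The total of the bond angles around N2 is 360° in the first minimum, about 350° in the transition structure and 360° in the second minimum. In the first minimum C8-C7 is 1.55 Å, at the transition state 1.55 Å, in the second minimum 1.53 Å. The distance H2···O4 stands at 3.2 Å at the transition state, against 2.3 Å in the first minimum and 4.0 Å in the second minimum. A turn about C1-N2 comes with the motion. In the first minimum the twist about C1-N2 (zero when flat) is about 0°, at the transition state about 20°, in the second minimum about 20°. The group joined through C8-C7 turns as well. The tilt about C8-C7, counted from flat, moves from about 5° through about 25° in the transition state to about 70°. OrbMol v2 mimics ωB97M-V/def2-TZVPD. I turn to the climb. Numbers mean gas-phase electronic energy, measured from the starting form, unless noted. I find a 22.3 kcal/mol barrier in electronic energy. The barrier comes from one starting conformer. The forecast of 16.0 kcal/mol for the barrier in electronic energy came out 6.3 kcal/mol too low. Just one of the two ways over the top was computed. The thermal run gives a barrier of 20.7 kcal/mol in free energy (298 K, one atmosphere, low modes after Grimme). The profile also carries a return barrier of 16.0 kcal/mol in electronic energy. The end lies 6.3 kcal/mol above the start in electronic energy. In free energy at 298 K, end minus start is 5.7 kcal/mol. The guess for end minus start in electronic energy, 6.0 kcal/mol, turned out 0.3 kcal/mol too low.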